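The question: how high is the barrier of `Cc1c2c(CN[CH:3]=[C:6]2[O:5][CH2:9][CH:8]=[CH2:4])n(-c2cc(c(C(N)=O)cc2)NCCCOC)n1>>O(CCCNc1cc(-n2c3CN[C@H:3]([C:6](c3c(n2)C)=[O:5])[CH2:4][CH:8]=[CH2:9])ccc1C(=O)N)C`, and how long are C4-C3 and C9-O5 at the saddle? The forecaster could see the structures, the bonds that change, the level, the medium and the question; it could not see any number of the calculation.

As drawn, the step is a Claisen shift of an allyl enol ether. In the reactant a pyrazole ring is fused to a six-membered ring that holds a ring nitrogen. The pyrazole bears a methyl group and an aryl group with a primary amide and a methoxypropylamino chain. O5 on C6 carries the allyl chain C9, C8, C4, and C6 is double-bonded to C3. Between reactant and product, C4-C3 forms and C9-O5 breaks. C6-C3 falls to a single bond and O5-C6 rises to a double bond. C8-C9 becomes double and C4-C8 becomes a single bond.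

The forecaster reasoned from the barrier of the unsubstituted allyl vinyl ether. It expected the pyrazole ring on C6 to lower that barrier, since it should stabilise the developing carbonyl character. The forecaster thought the ring nitrogen on C3 would favour a polarised and dissociative character. The forecaster judged that the more hindered terminus at C3 and the constraint of the ring would cost some energy. The loss of enamine conjugation should offset part of the gain as well. The forecaster concluded that the lowering would outweigh these costs. The forecaster pictured bond breaking ahead of bond making at the saddle point. It reasoned that the donor groups would stretch C9-O5 beyond its extent in the parent. It expected C4-C3 to remain long.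

For the energies, the measure is gas-phase electronic energy, from the minimum on the reactant side. The source of both geometries and energies is a neural network potential, OrbMol v2. This step carries a -24.8 kcal/mol reaction energy, from start to end of the path. The computation yields a 23.4 kcal/mol barrier, and the blind guess of 27.0 kcal/mol for the barrier was 3.6 kcal/mol too high. The path started from a single initial conformer.

Now the bonds. For these, Wiberg bond orders are those of GFN2-xTB. On the oxygen side the saddle point shows a bond order of 1.36 for C6-C3 at the saddle and a bond order of 1.34 for O5-C6. On the allyl side it shows a bond order of 1.35 for C8-C9 and a bond order of 1.56 for C4-C8.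

In the product the new bond shows C4-C3 of length 1.54 Å at the product end. At the saddle point this bond shows a bond order of 0.28 for C4-C3 at the saddle point, with C4-C3 measuring 2.25 Å at the saddle. The forecast of 2.35 Å for C4-C3 proved 0.10 Å too long.

The reactant shows C9-O5 at 1.43 Å at the start of the path. The saddle point has a bond order of 0.48 for C9-O5 in the transition state, with C9-O5 at 1.87 Å at the transition state. The forecast of 2.02 Å for C9-O5 lay 0.15 Å too long. The potential imitates ωB97M-V with def2-TZVPD. The energy of the saddle point was lowered by three tenths of a kcal/mol, to agree with DFT on similar steps.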